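`Fc1cc(F)cc(C2([S@@H+:1][SiH2-:3])CC2)c1`

Student: How does H1 get from sulfur over to silicon in this adduct, and what does the move cost?

Tutor: Let me sharpen that into one question: when H1 stands between S1 and Si3, how far has each of its two bonds come? Begin with the drawing, `Fc1cc(F)cc(C2([S@@H+:1][SiH2-:3])CC2)c1>>Fc1cc(F)cc(C2([S:1][SiH3:3])CC2)c1`.

The step drawn here, read from left to right, is a shift of a hydrogen from sulfur to silicon in the Lewis adduct of a silylene with a single thiol molecule, the second half of the insertion into the S-H bond, computed in the gas phase.

Now read the left side atom by atom. S1 carries a formal positive charge and holds three partners: H1, Si3 and a carbon of a three-membered ring. That ring carbon also bears a benzene ring with two fluorine atoms. Si3 carries a formal negative charge and two hydrogens of its own. On the right side both formal charges are gone, and Si3 holds three hydrogens. One bond forms, Si3-H1, and one breaks, S1-H1. S1 and Si3 are bonded to each other on both sides, so H1 travels between neighbours. The ring and the fluorine-bearing benzene ring take no part in the bonds that change.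

What do we need to know, then? How long are the two bonds at the saddle point, and where does that point lie on the path? For the two ends, the optimised structures have S1-H1 at 1.35 Å at the reactant end of the path and Si3-H1 at 1.49 Å at the product end of the path. The saddle point itself has lengths of 1.66 Å for Si3-H1 and 1.61 Å for S1-H1 at the transition state.

To say how far each bond has come, we need a scale. The charges are IAO charges and the bond orders are of Wiberg's kind, in the IAO basis, at B3LYP-D3(BJ)/def2-SVP. On that scale, Si3-H1 has covered 56% of the way to its product bond order at the transition state, and S1-H1 has covered 56% of the way to its product bond order. The bonds there carry a bond order of 0.53 for Si3-H1 and a bond order of 0.44 for S1-H1. So there is the answer to the sharpened question: at the transition state, Si3-H1 and S1-H1 are about equally far along. Where on the path does this point lie? The transition state is central, and the path has a single stage.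

What becomes of the drawn charges on the way there? The calculation places 0.24 e on S1 at the reactant end of the path and -0.07 e on Si3. Moving on to the saddle point, the same two atoms hold -0.01 e on S1 at the transition state and 0.17 e on Si3.

That leaves your second question, the cost. Unless the sentence names something else, read every energy as enthalpy at ωB97M-V/def2-TZVP on geometries from B3LYP-D3(BJ)/def2-SVP in the gas phase and every barrier as measured from the minimum at the reactant end of the path. To pass the saddle point, H1 has to cross a 14.6 kcal/mol barrier above the minimum at the reactant end of the path, in enthalpy at ωB97M-V/def2-TZVP//B3LYP-D3(BJ)/def2-SVP in the gas phase. And where does the step end? The path closes with a reaction energy that comes to -47.7 kcal/mol between the minima at the two ends of the path, in enthalpy at ωB97M-V/def2-TZVP//B3LYP-D3(BJ)/def2-SVP in the gas phase.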